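Which bonds are made and broken in the step `C[C:7](=[CH:8][CH-:2][N+:6](c1c(F)c(F)c(F)c(F)c1F)=[CH2:3])[CH3:4]>>C[C:7](/[CH:8]=[CH:2]\[N:6](c1c(F)c(F)c(F)c(F)c1F)[CH3:3])=[CH2:4]`, and what are the molecules on its two sides?

H4-C3 has to form and H4-C4 has to break. The step drawn here, read from left to right, is a [1,6] shift of hydrogen from a methyl group, cis to the dipole on the far carbon of the vinyl group, to the methylene end of a vinyl azomethine ylide, giving an N-methyl-1-aminodiene.

The reactant is a neutral molecule drawn with two formal charges: positive on N6 and negative on C2. N6 is bonded to three groups: C2, the methylene carbon C3 through a double bond, and a pentafluorophenyl ring, a benzene ring with fluorine on all five remaining positions. C2 bears one hydrogen and is joined by a single bond to C8, which also bears one hydrogen. C8 is doubly bonded to C7. C7 carries two methyl groups: one is C4, which holds H4 and two further hydrogens, and the other has no label.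

The product carries no formal charge. C3 is a methyl carbon, with the former H4 beside its two other hydrogens, and C4 is a methylene end with two hydrogens. N6-C3 drops to a single bond, C7-C8 drops to a single bond, C4-C7 rises to a double bond and C8-C2 rises to a double bond. The new double bonds make C4, C7, C8 and C2 a diene, attached through C2 to N6, and C7 and N6 are drawn cis across C8-C2.

All energies are electronic energies in the gas phase; the two levels differ in how the energy is computed, not in the structures: the geometries are those of B3LYP-D3(BJ)/def2-SVP; each reaction energy is taken between the reactant and the product, each at its lowest located minimum. This step's reaction energy is -31.2 kcal/mol at M06-2X/def2-TZVP and -33.1 kcal/mol at ωB97M-V/def2-TZVP: the reaction energy shifts by -1.9 kcal/mol. Over 127 counted steps of this class, shifts run from -2.6 kcal/mol to -1.0 kcal/mol in eight cases of ten, with a median of -1.7 kcal/mol; this step is among those counted and lies inside that span. For a further step in this class, take 1.7 kcal/mol off the value at M06-2X/def2-TZVP, and the result estimates that step's reaction energy at ωB97M-V/def2-TZVP, usually to within 0.9 kcal/mol (how far that span reaches from its median); that margin is on the change of level alone; a margin of more than half the median (0.9 kcal/mol on 1.7 kcal/mol) leaves the sign of the shift settled in eight cases of ten and its size open between -2.6 kcal/mol and -1.0 kcal/mol: what carries over is which way, not how far. For this step the rule yields -31.2 kcal/mol less 1.7 kcal/mol, that is -32.9 kcal/mol; at ωB97M-V/def2-TZVP the calculation gives -33.1 kcal/mol; the difference, 0.2 kcal/mol, is inside the margin; without the median shift the two values lie 1.9 kcal/mol apart.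

How often such an estimate holds was counted on some computed cases of the class; for further cases it may hold less often.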